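Which bonds have to be made, and which have to change their order, in `O=c1o[cH:4][cH:1][cH:9][c:5]1C(F)(F)F.CC(=O)[C:6]#[CH:7]>>CC(=O)[C:6]1=[CH:7][C@:5]2(C(F)(F)F)C(=O)O[C@H:4]1[CH:1]=[CH:9]2`?

As drawn, from left to right, this step is a Diels-Alder reaction of a 2-pyrone with an alkyne.

Two bonds form: C5-C7 and C4-C6. Each joins a ring carbon of the pyrone to a carbon of the alkyne. No bond breaks in this step, and the other changes are changes of bond order.

What are the two molecules? The pyrone is a six-membered ring of one oxygen and five carbons. The ring oxygen is bonded to the carbonyl carbon on one side and to C4 on the other. Round the ring from C4 stand C1, C9 and C5, and C5 is bonded to the carbonyl carbon. The alkyne has its triple bond between C6 and C7, at the end of a chain of four carbons.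

What sits at the reacting atoms? C5 carries the trifluoromethyl group. C4 carries a hydrogen and the ring oxygen. C6 carries the acetyl group, and C7 carries a hydrogen. As drawn, the new bond from C7 goes to the ring carbon with the trifluoromethyl group, and the new bond from C6 goes to the ring carbon next to the oxygen.

Which bond orders change? In the pyrone drawn with alternating bonds, C1-C4 drops to a single bond and C5-C9 drops to a single bond, while C9-C1 rises to a double bond. The triple bond C7-C6 drops to a double bond.

What is new in the product? C5 and C4 are now bridgeheads, linked by three bridges of two atoms each: C7 and C6, C9 and C1, and the carbonyl carbon with the ring oxygen. C5 bears the trifluoromethyl group, C4 its hydrogen and oxygen, and the acetyl group stands on the new alkene carbon C6.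

In this class two molecules meet at the saddle point; level, geometries and harmonic frequencies: B3LYP-D3(BJ)/def2-SVP; ideal gases, 298.15 K, 1 atm each; barriers count from the separated molecules. The Gibbs free energy of activation is the electronic barrier plus the changes in zero-point energy and thermal enthalpy, plus the entropy term, which is minus the temperature times the change in entropy. A correction of +13.7 kcal/mol leads from 13.3 kcal/mol in electronic energy to 27.0 kcal/mol in free energy. By itself the entropy term is +13.4 kcal/mol: two molecules that moved freely are one unit at the saddle point, and that motion is now vibration. 157 reactions of the class are counted: their median correction is +13.5 kcal/mol, and four of five run from +12.4 kcal/mol to +14.8 kcal/mol; here it lies inside that range. What to try on a further reaction of the class: add 13.5 kcal/mol, allow a margin of 1.3 kcal/mol; at least four cases in five stayed inside that. Here: 26.8 kcal/mol by the sum, 27.0 kcal/mol by the calculation: 0.2 kcal/mol apart, inside the margin.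

How often such an estimate holds was counted on some computed cases of the class; for further cases it may hold less often.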